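Anyone who plans syntheses starts with what sits where. In `FC(F)(F)/[CH:1]=[CH:9]/[CH:7]=[CH2:3]`, a trifluoromethyl group stands on C1, one end of the diene, while the other end, C3, is a bare methylene. In `FC(F)[CH:6]=[O:5]`, a difluoromethyl group stands on the carbonyl carbon C6, next to O5. The reaction as drawn is `FC(F)(F)/[CH:1]=[CH:9]/[CH:7]=[CH2:3].FC(F)[CH:6]=[O:5]>>FC(F)[C@H:6]1[C@@H:1](C(F)(F)F)[CH:9]=[CH:7][CH2:3][O:5]1`.

The step drawn here, read from left to right, is a hetero-Diels-Alder reaction of a diene with a heterodienophile.

Two bonds form: C1-C6 and C3-O5. C6-O5 drops to a single bond, C1-C9 and C7-C3 drop to single bonds, and C9-C7 rises to a double bond. The product is a six-membered ring containing O5, and its two fluorinated groups stand on the neighbouring carbons C1 and C6.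

The saddle point and the minima on both sides were optimised at B3LYP-D3(BJ)/def2-SVP in the gas phase. There the reacting atoms form a ring of six atoms, and the arrangement is endo, with difluoromethyl as the reference group. Every other level below is a single point on those structures. How high is the barrier, what does the reaction energy come to, and how far do these numbers differ from level to level?

Here, energies are given in electronic energy at B3LYP-D3(BJ)/def2-SVP in the gas phase and a barrier is counted from the separated molecules, unless something else is named. The geometry's own level gives a 13.9 kcal/mol barrier at B3LYP-D3(BJ)/def2-SVP in the gas phase, in electronic energy, above the separated molecules. For the step as a whole, the calculation puts a -32.6 kcal/mol reaction energy at B3LYP-D3(BJ)/def2-SVP in the gas phase, in electronic energy, between the separate, relaxed molecules of the two sides on the same footing.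

The next single point leaves out the dispersion term and gives a 22.2 kcal/mol barrier at B3LYP/def2-SVP//B3LYP-D3(BJ)/def2-SVP in the gas phase, in electronic energy, above the separated molecules. Its figure for the two sides is a -25.1 kcal/mol reaction energy at B3LYP/def2-SVP//B3LYP-D3(BJ)/def2-SVP in the gas phase, in electronic energy, between the separate, relaxed molecules of the two sides. Set against each other, at B3LYP-D3(BJ)/def2-SVP, in electronic energy, the D3(BJ) dispersion term lowers the barrier, counted from the separated molecules, by 8.3 kcal/mol.

Now the basis set changes, with the dispersion term back in place. This single point gives a 21.1 kcal/mol barrier at B3LYP-D3(BJ)/def2-TZVP//B3LYP-D3(BJ)/def2-SVP in the gas phase, in electronic energy, above the separated molecules. For the two sides it comes to a -22.7 kcal/mol reaction energy at B3LYP-D3(BJ)/def2-TZVP//B3LYP-D3(BJ)/def2-SVP in the gas phase, in electronic energy, between the separate, relaxed molecules of the two sides. Against the geometry's own level, from B3LYP-D3(BJ)/def2-SVP to B3LYP-D3(BJ)/def2-TZVP//B3LYP-D3(BJ)/def2-SVP the barrier, counted from the separated molecules, rises by 7.2 kcal/mol; both barriers are in electronic energy in the gas phase.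

Last comes a different functional with a different basis set. The calculation here yields a 22.1 kcal/mol barrier at ωB97X-D/6-311+G(d,p)//B3LYP-D3(BJ)/def2-SVP in the gas phase, in electronic energy, above the separated molecules. The two sides stand at a -30.4 kcal/mol reaction energy at ωB97X-D/6-311+G(d,p)//B3LYP-D3(BJ)/def2-SVP in the gas phase, in electronic energy, between the separate, relaxed molecules of the two sides. Against the geometry's own level, from B3LYP-D3(BJ)/def2-SVP to ωB97X-D/6-311+G(d,p)//B3LYP-D3(BJ)/def2-SVP the barrier, counted from the separated molecules, rises by 8.2 kcal/mol; both barriers are in electronic energy in the gas phase.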